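Student: In this step two hydrogens move across one molecule, so where along the path do the bonds change, and how high is the climb?

Start from the drawing of the reactant, `C[CH:9](CO[C:5](O)=[O:4])[CH3:6]`. C9 is a tertiary carbon. It carries H9, an unlabelled methyl group, the methyl carbon C6 with H6 on it, and a methylene group that leads through an oxygen to C5. C5 is bonded to three oxygens: the chain oxygen, a hydroxyl oxygen and the doubly bonded O4. In the product, `C[C:9](CO[CH:5](O)[OH:4])=[CH2:6]`, the former H9 sits on C5 and the former H6 sits on O4. So C5-H9 forms and O4-H6 forms, while C9-H9 breaks and C6-H6 breaks. C9-C6 rises to a double bond, and C5-O4 drops to a single bond. The reacting atoms C9, H9, C5, O4, H6 and C6 form a ring of six atoms at the transition state.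

What would one expect from the structures alone? The forecaster reasoned that two carbon-hydrogen bonds of a saturated chain must be given up with nothing to pay for them, so the barrier should be very high. The forecaster judged the product to lie above the reactant in energy, so the transition state should come late on the path. The forecaster pictured H6 as proton-like and H9 as hydride-like. It reasoned that the carbonyl oxygen should take up its hydrogen more willingly than a carbon flanked by three oxygens would. O4-H6 was therefore expected to change before C9-H9, and the path was expected to run in two stages through a single transition state.

Now walk along the path. Two conventions come before any value. For the energies, the level is B3LYP-D3(BJ)/def2-SVP in the gas phase and the energies are given in electronic energy, unless something else is named; a barrier is counted from the minimum at the reactant end of the path. For the bonds, by bond order is meant the Wiberg bond order in the IAO basis, by charge the IAO charge.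

Look at the middle of the stretch and at all four bonds to hydrogen there, each hydrogen lying between its old partner and its new one: 49% into the stretch of the path in which the bonds change, the electronic energy at B3LYP-D3(BJ)/def2-SVP in the gas phase stands at 80.3 kcal/mol above the minimum at the reactant end of the path; C5-H9 is 1.29 Å long (bond order 0.51), O4-H6 is 1.42 Å long (0.25), C9-H9 is 1.50 Å long (0.39), C6-H6 is 1.21 Å long (0.64).

The next thing to ask is where the top of the path lies. In the calculation, the transition state lies at 56% of the stretch of the path in which the bonds change. On the position of that summit, the blind forecast that the transition state would be late does not hold: judged by how far the bond changes have come, the transition state is central.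

How high is it? The climb along this path comes out as a barrier of 82.6 kcal/mol in electronic energy above the minimum at the reactant end of the path at B3LYP-D3(BJ)/def2-SVP in the gas phase. A single-point energy on the same geometry gives a barrier of 86.2 kcal/mol in electronic energy above the minimum at the reactant end of the path at ωB97M-V/def2-TZVP//B3LYP-D3(BJ)/def2-SVP in the gas phase. Set against the height of the climb, the blind forecast of 72.0 kcal/mol for the barrier in electronic energy above the minimum at the reactant end of the path at B3LYP-D3(BJ)/def2-SVP in the gas phase lies 10.6 kcal/mol under the calculated value.

Do the two hydrogens travel as a pair or in turn? For the hydrogen that goes to carbon, C9-H9 reaches half of its change at 45% of the stretch of the path in which the bonds change, and C5-H9 reaches half of its change at 46% of that stretch. For the hydrogen that goes to oxygen, C6-H6 reaches half of its change at 56% of that stretch, and O4-H6 reaches half of its change at 57% of that stretch. As to the sequence, the blind forecast that O4-H6 would change before C9-H9 along the path has the numbers leaning against it: they put C9-H9 ahead, though not by enough on every measure for a firm call. The forecast that the path would run in two stages does not hold: the path runs in one stage.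

Finally, go to the product end of the stretch and look again at the same four bonds, with H9 now beside C5 and H6 beside O4: 99% into the stretch of the path in which the bonds change, the electronic energy at B3LYP-D3(BJ)/def2-SVP in the gas phase stands at 58.7 kcal/mol above the minimum at the reactant end of the path; C5-H9 is 1.11 Å long (bond order 0.87), O4-H6 is 0.96 Å long (0.79), C9-H9 is 1.89 Å long (0.04), C6-H6 is 1.84 Å long (0.07).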